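Which bonds have to be made and broken in `C[C:2](=[O:7])/[CH:3]=[C:9](/c1ccco1)[CH3:6]>>C/[C:2]([OH:7])=[CH:3]/[C:9](c1ccco1)=[CH2:6]`, and what should I allow for on the barrier of a step like this one?

The H6-C6 bond has to break and the H6-O7 bond has to form: H6 leaves carbon C6 and ends up on oxygen O7. As drawn, from left to right, this step is a [1,5] sigmatropic shift of hydrogen from a methyl group, cis to the carbonyl group, to the oxygen of an enone or enal, giving a dienol.

The reactant is a ketone with a carbon-carbon double bond next to its carbonyl group. C2 carries the carbonyl oxygen O7, a methyl group and C3. C3 carries one hydrogen and is double-bonded to C9. C9 carries two further groups: the methyl group C6, which holds H6, and a furan ring, a five-membered ring of four carbons and one oxygen, joined through the ring carbon next to that oxygen.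

In the product, O7 bears the former H6 as a hydroxyl group, and C2-O7 drops to a single bond. C3-C2 rises to a double bond, C9-C3 drops to a single bond, and C6-C9 rises to a double bond, with C6 now a methylene end.

Electronic energies in the gas phase, barriers from the reactant at its lowest located minimum; both levels on geometries from B3LYP-D3(BJ)/def2-SVP. This step's barrier is 28.0 kcal/mol at B3LYP/def2-SVP and 27.7 kcal/mol at B3LYP-D3(BJ)/def2-SVP: it moves by -0.3 kcal/mol. Eight of ten of the 225 steps of its class computed alike show a move between -0.6 kcal/mol and +0.2 kcal/mol, with a median of -0.3 kcal/mol: this step lies inside that span. The class's median move, -0.3 kcal/mol, is slight, and the allowance is what counts; the barrier at B3LYP-D3(BJ)/def2-SVP of a next step computed alike is estimated by its barrier at B3LYP/def2-SVP with the class's median added, give or take 0.5 kcal/mol: eight of ten or more of the steps counted came within the allowance. By themselves this step's two barriers differ by 0.3 kcal/mol; adding the median gives 27.7 kcal/mol and leaves 0.0 kcal/mol: within the allowance. This step is itself among the 225 steps counted.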